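On seeing the structures, the forecaster thought of a backside substitution at a carbon of a three-membered ring. The drawn reaction is `CC(C)(C)[O-:2].C[C:7]1(C)C[O:9]1>>CC(C)(C)[O:2][C:7](C)(C)C[O-:9]`. The alkoxide oxygen O2 is to be joined to the ring carbon C7, so that O2-C7 forms. The ring bond C7-O9 breaks, and O9 ends as the alkoxide oxygen of the product.

How high would the barrier be? The forecaster reasoned that opening the small ring should release energy, which alone would speak for an easy step. It argued that C7 bears two methyl groups and that these could not move out of the way of the incoming oxygen. It reasoned further that O2 sits on a carbon with three methyl groups of its own, so that two branched groups would have to be pressed together at the new bond. The forecaster thought that the methyl groups on C7 would support some positive charge there, but that this would only partly pay for the cost. It also expected the polar medium to hold the separated anion better than the transition state. The barrier was therefore expected to be a demanding one.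

What would the transition state look like? The forecaster expected the ring bond to be stretched beyond its ring value. The new bond should still be long, with the nucleophile kept at a distance by the methyl groups. The forecaster judged that advanced breaking and partial making would balance, and that the transition state should be central.

Now to the computed geometry. For the names used below, partner A is `CC(C)(C)[O-:2]`, which bears O2, and partner B is `C[C:7]1(C)C[O:9]1`, which bears C7 and O9. The new bond comes out as O2-C7 at 2.34 Å at the transition state. On this distance, the forecast of 2.12 Å for O2-C7 is 0.22 Å shorter than the calculated value.

The ring bond starts with C7-O9 at 1.45 Å at the reactant end of the path, and the optimised saddle point has C7-O9 at 1.91 Å at the transition state. The forecast of 2.02 Å for C7-O9 is 0.11 Å longer than the calculated value and counts as a hit.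

How far have the two bonds come? A convention is needed here: bond orders are Wiberg bond orders in the IAO basis and charges are IAO charges, at B3LYP-D3(BJ)/ma-def2-SVP (with p functions on hydrogen). Bond by bond, O2-C7 has made 22% of its change in bond order at the transition state, and C7-O9 has made 49% of its change in bond order. On the whole, the two forming and breaking bonds have made 36% of their change in bond order on average. As to the place of the saddle point along the path, the blind forecast that the transition state would be central does not hold: the transition state is early.

What does it cost to reach this point? For all energies, the level is ωB97X-D/def2-TZVP//B3LYP-D3(BJ)/ma-def2-SVP (with p functions on hydrogen) in a conductor-like polarizable continuum model of methanol and the energies are given in electronic energy, unless something else is named; a barrier is counted from the separated molecules; the geometries were optimised in that medium too. At the saddle point geometry, the 0.2 kcal/mol of electronic energy to distort partner A, the 22.3 kcal/mol of electronic energy to distort partner B and the electronic interaction energy of -5.7 kcal/mol between them add up to the barrier of 16.8 kcal/mol in electronic energy above the separated molecules at B3LYP-D3(BJ)/ma-def2-SVP (with p functions on hydrogen) in a conductor-like polarizable continuum model of methanol. The calculation finally arrives at a barrier in electronic energy above the separated molecules at ωB97X-D/def2-TZVP//B3LYP-D3(BJ)/ma-def2-SVP (with p functions on hydrogen) in a conductor-like polarizable continuum model of methanol that comes to 19.4 kcal/mol. For the height of the climb, the blind forecast of 28.0 kcal/mol for the barrier in electronic energy above the separated molecules at ωB97X-D/def2-TZVP//B3LYP-D3(BJ)/ma-def2-SVP (with p functions on hydrogen) in a conductor-like polarizable continuum model of methanol lies 8.6 kcal/mol over the calculated value.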